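`[CH:4]#[N+:8][CH2-:7].CC[C:2](C(F)F)=[O:5]`

What does a methyl group in place of the hydrogen on C4 do to the step that joins the two partners into a ring?

Both reactions share the ketone `CC[C:2](C(F)F)=[O:5]`, in which C2 carries an ethyl group and a difluoromethyl group and is doubly bonded to O5. Both also share the same bond changes, as the hydrogen member shows: `[CH:4]#[N+:8][CH2-:7].CC[C:2](C(F)F)=[O:5]>>CC[C@:2]1(C(F)F)[CH:4]=[N:8][CH2:7][O:5]1`. The bonds C4-C2 and C7-O5 form, C4-N8 drops from a triple to a double bond, and C2-O5 drops to a single bond in the same step. Each product holds a five-membered ring.

The one change lies in the other partner, which in the methyl member is `C[C:4]#[N+:8][CH2-:7]`. In both members C4 is triple-bonded to N8, and N8 carries C7, the methylene end. The varied group stands directly on C4, an atom that gains a bond in this step. C7, at the other end of that partner, lies two bonds from C4.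

Three things are open. How high is each barrier? How does each new bond look at the transition state? Where does each reaction end?

Throughout, the level is ωB97M-V/def2-TZVP//B3LYP-D3(BJ)/def2-SVP in the gas phase and the energies are given in electronic energy, unless something else is named; a barrier is counted from the separated molecules. In the calculation, going from the hydrogen member to the methyl member lowers the barrier in electronic energy above the separated molecules at ωB97M-V/def2-TZVP//B3LYP-D3(BJ)/def2-SVP in the gas phase by 3.0 kcal/mol, from -1.3 kcal/mol to -4.3 kcal/mol.

Now the transition state of each member, beginning with C4-C2, the bond made at the changed atom. Here, by bond order is meant the Wiberg bond order in the IAO basis, at B3LYP-D3(BJ)/def2-SVP. C4-C2 at the transition state of the methyl member, 2.14 Å, is longer than that bond at the transition state of the hydrogen member, 2.10 Å. Turning to progress, C4-C2 has made 34% of its change in bond order at the transition state of the hydrogen member, while C4-C2 has made 29% of its change in bond order at the transition state of the methyl member.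

Then comes C7-O5, the bond at the methylene end. C7-O5 at the transition state of the methyl member, 2.50 Å, is longer than that bond at the transition state of the hydrogen member, 2.45 Å. The share of its change in bond order that C7-O5 has made at the transition state of the hydrogen member, 16%, and that at the transition state of the methyl member, 13%, are about the same.

Which of the two new bonds has come further in the hydrogen member? The optimised structures answer this: at the transition state of the hydrogen member, C4-C2 is further along than C7-O5. Seen along the path, the transition state is early in both members.

Where does each reaction end? For the finished rings, the calculation finds that the reaction energy in electronic energy between the separate, relaxed molecules of the two sides at ωB97M-V/def2-TZVP//B3LYP-D3(BJ)/def2-SVP in the gas phase for the hydrogen member, -62.0 kcal/mol, is higher than that for the methyl member, -66.0 kcal/mol.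

Finally, from the geometry calculation itself, the barrier in electronic energy above the separated molecules at B3LYP-D3(BJ)/def2-SVP in the gas phase for the hydrogen member, -3.0 kcal/mol, is higher than that for the methyl member, -6.8 kcal/mol.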